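In `O=[S:8]1(=O)[CH2:5][CH:3]=[C:4](c2ccccc2Cl)[CH2:6]1>>O=[S:8]=O.Clc1ccccc1[C:4]([CH:3]=[CH2:5])=[CH2:6]`, the bonds to be broken are C5-S8 and C6-S8.

As drawn, from left to right, this step is a cheletropic loss of sulfur dioxide from a 3-sulfolene to a diene.

What is the molecule on the left? It is a five-membered ring of S8, C5, C3, C4 and C6. S8 carries two oxygens, each drawn with a double bond, and is bonded to both C5 and C6. C3 and C4 are joined by the ring's carbon-carbon double bond.

What sits on the reacting carbons? C3 bears one hydrogen, and C5 and C6 are methylene carbons with two hydrogens each. C4 bears an aryl group: a phenyl ring with a chlorine on the carbon next to the point of attachment.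

What stands on the right? There are two separate molecules. One is sulfur dioxide, made up of S8 and its two oxygens. The other is a diene, an open chain of the four carbons C5, C3, C4 and C6, with the aryl group on C4.

Which bonds are new on the right? Every carbon-carbon link of the diene is already present in the ring, so no pair of atoms is newly joined. C3-C4 drops to a single bond. C5-C3 rises to a double bond, and so does C4-C6.

All energies are electronic energies in the gas phase; the two levels differ in how the energy is computed, not in the structures: the geometries are those of B3LYP-D3(BJ)/def2-SVP; by reaction energy is meant the difference between the separate, relaxed molecules of the two sides.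

From B3LYP-D3(BJ)/def2-SVP to B3LYP-D3(BJ)/def2-TZVP this step's reaction energy goes from 8.9 kcal/mol to 13.8 kcal/mol, a shift of +4.9 kcal/mol.

For this class (493 counted steps), the same change of level shifts the reaction energy by +4.1 kcal/mol in the median, by +2.3 kcal/mol to +5.6 kcal/mol in eight of ten; this step, one of those counted, lies inside that span.

For a further step in this class, add 4.1 kcal/mol to its reaction energy at B3LYP-D3(BJ)/def2-SVP to estimate the one at B3LYP-D3(BJ)/def2-TZVP, give or take 1.8 kcal/mol (how far that span reaches from its median); it is the shift's spread that the margin measures: how near either level comes to the true value is another matter.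

Worked on this step, 8.9 kcal/mol plus 4.1 kcal/mol makes 13.0 kcal/mol, against 13.8 kcal/mol at B3LYP-D3(BJ)/def2-TZVP; the two values lie 0.8 kcal/mol apart, inside the margin.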